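Start with the groups on the reacting atoms in `C[c:8]1[n:1][n:2][cH:11][n:3][n:7]1.CN(C)C(=O)[C:4](C)=[CH2:5]>>CN(C)C(=O)[C@@:4]1(C)[C@@H:11]2[N:2]=[N:1][C@@:8](C)([N:7]=[N:3]2)[CH2:5]1`. The step drawn here, read from left to right, is a Diels-Alder reaction of an azine with an alkene. What sits on the left-hand ring? That ring is six-membered, with four nitrogens and two carbons. C8 carries a methyl group and stands between N1 and N7, while C11 carries a hydrogen and stands between N2 and N3. And the partner? It is an alkene with a dimethylamide group: C4 bears that group through its carbonyl carbon and also bears a methyl group, while C5 is a methylene end.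

What do you find on the right-hand side? One bicyclic molecule, with C8 and C11 as its bridgeheads. Three bridges of two atoms each join them: N1 and N2, N7 and N3, C5 and C4. Which bonds are new? There are two: C8-C5 forms, and C11-C4 forms. Which bonds are gone? None breaks as drawn; what you see in the old ring are changes of bond order. C8-N7 and C8-N1 each drop to a single bond, as do N3-C11 and N2-C11. N7-N3 rises to a double bond, and N1-N2 rises to a double bond. C5-C4 drops to a single bond. What surrounds the new bonds in the product? C4 is bonded to four carbons: C5, C11, its methyl carbon and the carbonyl carbon. C11 is bonded to C4, N2, N3 and its hydrogen. C5 is a methylene bridge member between C4 and C8.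

The energies are electronic, in the gas phase; each reaction energy is taken between the separate, relaxed molecules of the two sides; the geometries come from B3LYP-D3(BJ)/def2-SVP and stay the same at both levels. From B3LYP-D3(BJ)/def2-SVP to B3LYP-D3(BJ)/def2-TZVP this step's reaction energy goes from -17.7 kcal/mol to -11.5 kcal/mol; the shift is +6.2 kcal/mol. In this class, with 586 steps counted, the shift has a median of +6.0 kcal/mol, eight of ten from +5.1 kcal/mol to +7.5 kcal/mol; this step is among those counted and lies inside that span. With a further step of this class in hand, the estimate of the reaction energy at B3LYP-D3(BJ)/def2-TZVP is the value at B3LYP-D3(BJ)/def2-SVP plus 6.0 kcal/mol, allowing 1.5 kcal/mol (how far the span above reaches from its median); what the margin covers is the shift's spread among the counted steps, not the error of either level. For this step the rule yields -17.7 kcal/mol plus 6.0 kcal/mol, that is -11.7 kcal/mol, where B3LYP-D3(BJ)/def2-TZVP gives -11.5 kcal/mol; the difference, 0.2 kcal/mol, is inside the margin. This step's reaction energy is better taken from ωB97M-V/def2-TZVP, which on the same geometries gives -20.9 kcal/mol.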